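`CC(C)/[CH:7]=[S+:5]/[O-:6].COC(=O)CC[C:8]#[CH:4]>>COC(=O)CC[C:8]1=[CH:4][O:6][S:5][C@@H:7]1C(C)C`

`CC(C)/[CH:7]=[S+:5]/[O-:6].c1cncc(C[C:8]#[CH:4])c1>>CC(C)[C@H:7]1[S:5][O:6][CH:4]=[C:8]1Cc1cccnc1`

The two reactions shown share their class: either one, taken from left to right as drawn, is a 1,3-dipolar cycloaddition of a sulfine (a thiocarbonyl oxide) to an alkyne.

Notes to self. Same in the (methoxycarbonyl)methyl member and the 3-pyridyl member: the left-hand side has two molecules, the sulfine and a terminal alkyne, and the right-hand side has one molecule with a five-membered ring. On the left, the sulfine carries an isopropyl group on C7. C7 is doubly bonded to S5, and O6 is singly bonded to S5, with S5 drawn with a positive formal charge and O6 with a negative one. The alkyne is C8-C4, with a hydrogen on C4 and a carbon chain on C8. On the right, the ring runs C8, C4, O6, S5, C7 and back to C8. Two bonds form: C7-C8 and O6-C4. C7-S5 drops to a single bond. C8-C4 is a triple bond on the left and a double bond on the right. The two formal charges are gone on the right.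

Now the one change. In the (methoxycarbonyl)methyl member, a methylene on C8 carries the (methoxycarbonyl)methyl group, a second methylene ending in the ester group. In the 3-pyridyl member, the methylene on C8 carries the 3-pyridyl ring. On both sides of each reaction, that one methylene carbon separates the changed group from C8, an atom whose bonds change.

Lower means more negative or less positive, and a lower member is named only where the two differ by more than 1.0 kcal/mol; either member's reaction energy is a difference between the separate, relaxed molecules of the two sides: right-hand side less left-hand side; the four reaction energies are computed at B3LYP-D3(BJ)/def2-SVP for the gas phase; neither kind of energy has structures of its own: structures and harmonic frequencies are those of B3LYP-D3(BJ)/def2-SVP; in the free energies the temperature is 298.15 K and each molecule is an ideal gas at 1 atm; two molecules end as one in both reactions: translation and rotation are given up for vibration, a loss of entropy that the free energy counts and the electronic energy does not.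

In electronic energy the (methoxycarbonyl)methyl member shows a reaction energy of -66.8 kcal/mol, the 3-pyridyl member one of -67.3 kcal/mol; with a difference of 0.5 kcal/mol no lower member is named.

Taken in free energy, the reaction energy is -47.2 kcal/mol in the (methoxycarbonyl)methyl member's case and -48.7 kcal/mol in the 3-pyridyl member's; the two differ by 1.5 kcal/mol, with the 3-pyridyl member the lower.

The difference, the 3-pyridyl member's reaction energy less the (methoxycarbonyl)methyl member's, is what a formal exchange would cost or give: the 3-pyridyl member's reaction forwards together with the (methoxycarbonyl)methyl member's backwards.

As the kind of energy changes, the (methoxycarbonyl)methyl member's reaction energy shifts by +19.6 kcal/mol, the 3-pyridyl member's by +18.6 kcal/mol; that takes the difference from -0.5 kcal/mol to -1.5 kcal/mol: a change of 1.0 kcal/mol.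

The count for this class covers 566 pairs built from 461 reactions: the median sizes are 17.2 kcal/mol for the shift of a reaction energy and 0.6 kcal/mol for the change of a difference; in eight pairs out of ten the change stays at 1.0 kcal/mol or less; a lower member can be named in electronic energy in 435 pairs: in free energy the same member is lower in 403, the other in none, and the call is too close in 32; this pair is one of the pairs counted for the class.

If a further pair from the class is to be judged, take the difference as it stands in electronic energy and use that value in free energy: eight pairs out of ten stay within 1.0 kcal/mol; the lower member stays the lower in 403 of 435 pairs that can be ranked; for a single reaction energy the median shift is 17.2 kcal/mol: at least twice a difference's 0.6 kcal/mol; the 1.0 kcal/mol reflects how the differences scatter, not how accurate the harmonic treatment is.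

This pair's own difference changes by 1.0 kcal/mol between the two settings, within the rule's 1.0 kcal/mol; no ranking can be given in electronic energy; in free energy the 3-pyridyl member is the lower.

How often such an estimate holds was counted on some computed cases of the class; for further cases it may hold less often.

A basis as small as def2-SVP describes oxidised sulfur poorly. On the same geometries the more reliable ωB97M-V/def2-TZVP gives electronic reaction energies of -52.6 kcal/mol for the (methoxycarbonyl)methyl member and -53.8 kcal/mol for the 3-pyridyl member.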